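`CC(=O)O/[C:2]([CH3:9])=[CH:4]/[CH:6]=[O:8]`

The methyl carbon C9, which carries the migrating hydrogen H9, sits on the vinyl carbon C2. C2 also bears the ester oxygen of an acetate group and is doubly bonded to C4. C4 is joined to the aldehyde carbon C6, and C6 carries the carbonyl oxygen O8. The reaction as drawn is `CC(=O)O/[C:2]([CH3:9])=[CH:4]/[CH:6]=[O:8]>>CC(=O)O[C:2](=[CH2:9])/[CH:4]=[CH:6]\[OH:8]`. The step drawn here, read from left to right, is a [1,5] sigmatropic shift of hydrogen from a methyl group, cis to the carbonyl group, to the oxygen of an enone or enal, giving a dienol. In the drawn structures H9-O8 forms and H9-C9 breaks, while C9-C2 and C4-C6 each rise to a double bond and C2-C4 and C6-O8 each drop to a single bond. The right-hand side carries a hydroxyl group at O8 and a methylene end at C9.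

The forecaster reasoned that the methyl group cis to the aldehyde carbon would bring H9 within reach of O8. It pictured the hydrogen passing from carbon to oxygen through a cyclic transition state while the double bonds shift. Such a shift should run in one stage over a single saddle point. The forecaster expected the lengthening of H9-C9 and the shortening of H9-O8 to run together in the same motion. The forecaster reasoned that an enol form would lie above its carbonyl tautomer, so the step should be uphill and the transition state should be late. The forecaster judged the barrier from the methyl carbon that the hydrogen would have to leave, mistakenly taking it to be unactivated, though it is allylic and at the γ position of the enal.

The path can now be followed from the reactant end. Here the level is B3LYP-D3(BJ)/def2-SVP in the gas phase, energies are told in electronic energy and a barrier is measured from the minimum at the reactant end of the path, save where something else is named. By bond order is meant the Wiberg bond order in the IAO basis, by charge the IAO charge. On the climb, the atom to watch is H9, between C9 and O8: at 24% of the stretch of the path in which the bonds change, the electronic energy at B3LYP-D3(BJ)/def2-SVP in the gas phase is 15.3 kcal/mol above the minimum at the reactant end of the path, with H9-O8 at 1.60 Å (bond order 0.12), H9-C9 at 1.12 Å (0.78).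

Where does the transition state lie? The transition state is reached at 45% of the stretch of the path in which the bonds change. The blind forecast that the transition state would be late does not hold: judged by how far the bond changes have come at the transition state, 55% on average (under 40% early, over 60% late), the transition state is central; the per cent of the stretch says where it lies on the way, which is another measure.

How far along are H9-C9 and H9-O8 at the transition state? H9-C9 and H9-O8 are about equally far along at the transition state. H9-C9 has made half of its change by 42% of the stretch of the path in which the bonds change, and H9-O8 has made half of its change by 44% of that stretch. On the sequence of the two bonds, the blind forecast that the two bonds would change together along the path is left without a verdict here.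

How high is the saddle point? The climb comes out as a barrier of 29.0 kcal/mol above the minimum at the reactant end of the path, in electronic energy at ωB97M-V/def2-TZVP//B3LYP-D3(BJ)/def2-SVP in the gas phase. The profile itself has a barrier of 26.8 kcal/mol above the minimum at the reactant end of the path, in electronic energy at B3LYP-D3(BJ)/def2-SVP in the gas phase. The blind forecast of 40.0 kcal/mol for the barrier in electronic energy above the minimum at the reactant end of the path at B3LYP-D3(BJ)/def2-SVP in the gas phase was 13.2 kcal/mol too high. The blind forecast that the path would run in one stage holds: the path runs in one stage.

On the other side of the saddle point, H9 is again the atom to watch, with its bonds to C9 and O8: at 77% of the stretch of the path in which the bonds change, the electronic energy at B3LYP-D3(BJ)/def2-SVP in the gas phase is 18.3 kcal/mol above the minimum at the reactant end of the path, with H9-O8 at 0.99 Å (bond order 0.73), H9-C9 at 1.78 Å (0.10). The path goes on beyond the point at 77% of that stretch: the energy there is still 6.4 kcal/mol above the minimum at the product end of the path. The step has a reaction energy of 11.9 kcal/mol between the minima at the two ends of the path, in electronic energy at B3LYP-D3(BJ)/def2-SVP in the gas phase.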